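Student: How high is the barrier for pushing water out of `C=C(C)N(N)C(=C)O` in a single intramolecular step, and what does the saddle point look like?

Let me start with what a forecaster had in hand before any number existed. It saw the drawn structures, the list of bonds that change, and the method to be used. It saw no energy, no distance and no bond order. The labelled reaction is `C=C(C)[N:3]([C:1](=C)[OH:2])[NH2:8]>>[H]/[N:8]=[N+:3](\C(=C)C)[C-:1]=C.[OH2:2]`. Reading it off the drawing, the hydroxyl oxygen O2 sits on C1, C1 is bonded to N3, and N3 carries the amino nitrogen N8 with its hydrogen H8. To release water, C1-O2 breaks, N8-H8 breaks and O2-H8 forms. The reacting atoms N8, N3, C1, O2 and H8 make a ring of five. What stays behind is `[H]/[N:8]=[N+:3](/[C-:1]=C)C(=C)C`, drawn with a positive formal charge on N3 and a negative one on C1, next to `O`.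

From these structures the forecaster reasoned that the charged fragment would find little to stabilise it beyond the neighbouring cationic nitrogen. It thought that a hydroxyl oxygen should leave poorly when nothing assists it, and that the amino nitrogen should give up its hydrogen unwillingly. The forecaster concluded that the products would lie above the reactant and that the transition state should look like them. For the barrier it expected the cost of reaching the products plus a further cost for moving the hydrogen around the ring. The forecaster pictured the carbon-oxygen bond as almost severed at the saddle point. It expected the nitrogen-hydrogen bond to be stretched past a normal bond but still partly intact.

Now to the calculation, geometry first. For the leaving oxygen, the calculation gives a C1-O2 distance of 1.37 Å at the reactant end of the path and a C1-O2 distance of 2.03 Å at the transition state. On this distance, the forecast of 1.95 Å for C1-O2 came out 0.08 Å too short, which counts as a hit. For the hydrogen that moves, the calculation gives an N8-H8 distance of 1.02 Å at the reactant end of the path and an N8-H8 distance of 1.43 Å at the transition state. On this distance, the forecast of 1.30 Å for N8-H8 came out 0.13 Å too short, which counts as a hit. The new bond of the water molecule shows an O2-H8 distance of 1.12 Å, to be set beside an O2-H8 distance of 0.98 Å at the product end of the path.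

Distances alone leave open how far each bond has changed, and bond orders answer that. A word on definitions: charges are IAO charges and bond orders are Wiberg bond orders in the IAO basis. By the calculation, C1-O2 has covered 71% of the way to its product bond order at the transition state, and N8-H8 has covered 68% of the way to its product bond order. For the bond that is being made, O2-H8 has covered 68% of the way to its product bond order. Seen as a whole, on average the three forming and breaking bonds stand at 69% of their change in bond order. On the place of the saddle point along the way, the blind forecast that the transition state would be late holds: this is a late transition state.

That leaves your question about the height. The convention comes before the value: the level is B3LYP-D3(BJ)/def2-SVP in the gas phase and the energies are given in electronic energy, unless something else is named; a barrier is counted from the minimum at the reactant end of the path. The calculation gives a reaction energy of 55.5 kcal/mol in electronic energy between the minima at the two ends of the path at B3LYP-D3(BJ)/def2-SVP in the gas phase. For the climb itself the calculation gives a 65.1 kcal/mol barrier in electronic energy above the minimum at the reactant end of the path at B3LYP-D3(BJ)/def2-SVP in the gas phase. On this height, the blind forecast of 48.0 kcal/mol for the barrier in electronic energy above the minimum at the reactant end of the path at B3LYP-D3(BJ)/def2-SVP in the gas phase came out 17.1 kcal/mol too low.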